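The ring of reacting atoms at the transition state of `N=[C:4]=[CH2:6].[H]/N=[C:8](/C#N)[NH2:1]>>[H]/N=[C:4](/[CH2:6]/[C:8](C#N)=N\[H])[NH2:1]` holds four atoms: C4, C6, C8 and N1. What do the two sides of the arrow demand of that ring? N1 starts on C8 and ends on C4, the methylene carbon C6 ends on C8, and the cyano group stays where it was. So C6-C8 forms as a new bond, C4-N1 forms as a new bond, C8-N1 breaks, and C6-C4 drops to a single bond.

What has to be known before a barrier for this step means anything? The origin of the geometries, to begin with. The saddle point and the minima on both sides were optimised at B3LYP-D3(BJ)/def2-SVP, and every other level here is a single point on those geometries. The level is B3LYP-D3(BJ)/def2-SVP in the gas phase and the energies are given in electronic energy, unless something else is named; a barrier is counted from the separated molecules.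

How high is the saddle point at the level of its own geometry? The calculation arrives at a 45.3 kcal/mol barrier in electronic energy above the separated molecules at B3LYP-D3(BJ)/def2-SVP in the gas phase. A sceptic asks next what these same structures give elsewhere. The same saddle point then carries a 51.7 kcal/mol barrier in electronic energy above the separated molecules at B3LYP/def2-SVP//B3LYP-D3(BJ)/def2-SVP in the gas phase. How large is the step between the two, and which way does it run? At B3LYP-D3(BJ)/def2-SVP, in electronic energy, the D3(BJ) dispersion term lowers the barrier, counted from the separated molecules, by 6.4 kcal/mol.

One question remains: what comes out with a different functional and a different basis set on these same structures? The answer is a 50.5 kcal/mol barrier in electronic energy above the separated molecules at ωB97M-V/def2-TZVP//B3LYP-D3(BJ)/def2-SVP in the gas phase. By how much, and in which direction, does that differ from the level of the geometry? In electronic energy in the gas phase, the change from B3LYP-D3(BJ)/def2-SVP to ωB97M-V/def2-TZVP//B3LYP-D3(BJ)/def2-SVP raises the barrier, counted from the separated molecules, by 5.1 kcal/mol.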